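`[CH2:8]=[N+:5]=[N-:3].C[C:1](C)=[CH:4]Oc1ccccc1`

The question is how high the barrier of this cycloaddition step stands at each of three levels of theory on one set of structures, and how far each single-point level lies from the level of the geometry.

On the alkene, C1 carries two methyl groups, and C4 carries one hydrogen and the phenoxy group. In the diazo compound, C8 is a methylene end bonded to N5, which bears the formal positive charge, and N3 is the terminal nitrogen, which bears the formal negative charge. The reaction as drawn is `[CH2:8]=[N+:5]=[N-:3].C[C:1](C)=[CH:4]Oc1ccccc1>>C[C:1]1(C)[N:3]=[N:5][CH2:8][C@H:4]1Oc1ccccc1`. As drawn, from left to right, this step is a 1,3-dipolar cycloaddition of a diazo compound to an alkene. Two bonds form: C8-C4 closes between the methylene end and the carbon with the phenoxy group, and N3-C1 closes between the terminal nitrogen and the carbon with the two methyl groups. C4-C1 drops to a single bond, and so does C8-N5. At the saddle point the reacting atoms form a ring of five atoms.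

The saddle point and the minima on both sides were optimised at B3LYP-D3(BJ)/def2-SVP, and each other level here is a single point on those geometries. How high is the barrier at the geometry's own level? What do the two single points give on the same structures? How far does each stand from the geometry's own level?

For the energies that follow, the level is B3LYP-D3(BJ)/def2-SVP in the gas phase, the energies are given in electronic energy and a barrier is counted from the separated molecules, unless something else is named. The calculation gives a barrier of 16.2 kcal/mol at B3LYP-D3(BJ)/def2-SVP in the gas phase, in electronic energy, above the separated molecules. The first single point comes to a barrier of 14.6 kcal/mol at B3LYP-D3(BJ)/6-31G(d)//B3LYP-D3(BJ)/def2-SVP in the gas phase, in electronic energy, above the separated molecules. The second single point, with another functional and another basis set, yields a barrier of 18.3 kcal/mol at M06-2X/6-311+G(d,p)//B3LYP-D3(BJ)/def2-SVP in the gas phase, in electronic energy, above the separated molecules.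

What about the energy of the whole step, from the two reactants to the ring product? The geometry's own level has a reaction energy of -31.8 kcal/mol at B3LYP-D3(BJ)/def2-SVP in the gas phase, in electronic energy, between the separate, relaxed molecules of the two sides. The first single point has a reaction energy of -36.1 kcal/mol at B3LYP-D3(BJ)/6-31G(d)//B3LYP-D3(BJ)/def2-SVP in the gas phase, in electronic energy, between the separate, relaxed molecules of the two sides. The second single point has a reaction energy of -38.2 kcal/mol at M06-2X/6-311+G(d,p)//B3LYP-D3(BJ)/def2-SVP in the gas phase, in electronic energy, between the separate, relaxed molecules of the two sides.

Now each single point is set against the geometry's own level, for the barrier. For the first single point, going from B3LYP-D3(BJ)/def2-SVP to B3LYP-D3(BJ)/6-31G(d)//B3LYP-D3(BJ)/def2-SVP, in electronic energy in the gas phase, lowers the barrier, counted from the separated molecules, by 1.6 kcal/mol. For the second single point, going from B3LYP-D3(BJ)/def2-SVP to M06-2X/6-311+G(d,p)//B3LYP-D3(BJ)/def2-SVP, in electronic energy in the gas phase, raises the barrier, counted from the separated molecules, by 2.1 kcal/mol.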